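`CO[C:8]([O:1][C@H:5](C(N)=O)[CH:3]=[CH2:9])=[CH2:2]`

What happens to the barrier of this rearrangement when the carbamoyl group on C5 is swapped for a cyclopropyl group?

Start with what the drawing shows. The carbamoyl member reacts as `CO[C:8]([O:1][C@H:5](C(N)=O)[CH:3]=[CH2:9])=[CH2:2]>>CO[C:8](=[O:1])[CH2:2][CH2:9]/[CH:3]=[CH:5]/C(N)=O`. The cyclopropyl member starts from `[CH2:9]=[CH:3][C@@H:5]([O:1][C:8](=[CH2:2])OC)C1CC1`. In both, C8 bears a methoxy group, a double bond to the methylene end C2 and a single bond to O1. O1 links C8 to C5, and C5 carries C3, which is double-bonded to the methylene end C9. The group that varies sits on C5 itself, an atom that loses its bond to O1. C2-C9 forms and O1-C5 breaks. C8-O1 and C5-C3 each rise to a double bond, while C2-C8 and C3-C9 each drop to a single bond. The reacting atoms form a ring of six atoms in a boat-shaped transition state.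

The forecaster reasoned that the allyl fragment would carry partial positive character at the transition state. A group on C5 that feeds in electron density should bring the barrier down. The cyclopropyl ring should do this through its bent ring bonds. The carbamoyl group should resist positive character at C5 by withdrawing electrons. A contact between an amide hydrogen and an oxygen should also pull the reactant minimum down and add to the barrier. The forecaster concluded that the cyclopropyl member would have the lower barrier by a moderate margin.

Barriers are counted from the reactant at its lowest located minimum; unless something else is named they are given in electronic energy, in the gas phase, at ωB97M-V/def2-TZVP//B3LYP-D3(BJ)/def2-SVP. For the order of the two members, the blind forecast that the cyclopropyl member would have the lower barrier holds: the barrier in electronic energy above the reactant at its lowest located minimum at ωB97M-V/def2-TZVP//B3LYP-D3(BJ)/def2-SVP in the gas phase for the carbamoyl member, 26.7 kcal/mol, is higher than that for the cyclopropyl member, 24.9 kcal/mol. The barrier in electronic energy above the reactant at its lowest located minimum at ωB97M-V/def2-TZVP//B3LYP-D3(BJ)/def2-SVP in the gas phase of the carbamoyl member lies 1.8 kcal/mol above that of the cyclopropyl member. The blind forecast of 3.0 kcal/mol for the gap by which the cyclopropyl member would lie below the other, both barriers taken in electronic energy above the reactant at its lowest located minimum at ωB97M-V/def2-TZVP//B3LYP-D3(BJ)/def2-SVP in the gas phase, came out 1.2 kcal/mol too large, which counts as a hit.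

Now the transition states, one bond at a time. The varied group stands on C5. The next bond to ask about is O1-C5. The carbamoyl member shows lengths of 2.72 Å for C2-C9 and 1.88 Å for O1-C5 at the transition state of the carbamoyl member, and the cyclopropyl member shows lengths of 2.68 Å for C2-C9 and 1.90 Å for O1-C5 at the transition state of the cyclopropyl member. Then comes C2-C9: C2-C9 at the transition state of the carbamoyl member, 2.72 Å, is longer than that bond at the transition state of the cyclopropyl member, 2.68 Å.

To say how far a bond has come, we need a measure: by bond order is meant the Wiberg bond order in the IAO basis, at B3LYP-D3(BJ)/def2-SVP. With that in hand, the two members are about the same in the O1-C5 distance, the mean share of their change in bond order that the two forming and breaking bonds have made and the synchronicity, all at the transition state. Looking inside each member, at the transition state of the carbamoyl member, O1-C5 is further along than C2-C9, and at the transition state of the cyclopropyl member, O1-C5 is further along than C2-C9. The transition state is early in both members.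

The step ends at `COC(=O)CC/C=C/C(N)=O` for the carbamoyl member and at `COC(=O)CC/C=C/C1CC1` for the cyclopropyl member. The reaction energy in electronic energy between the separate, relaxed molecules of the two sides at ωB97M-V/def2-TZVP//B3LYP-D3(BJ)/def2-SVP in the gas phase for the cyclopropyl member, -36.8 kcal/mol, and that for the carbamoyl member, -37.0 kcal/mol, are about the same. Last comes the level used for the geometries, where the barrier in electronic energy above the reactant at its lowest located minimum at B3LYP-D3(BJ)/def2-SVP in the gas phase for the cyclopropyl member, 19.6 kcal/mol, and that for the carbamoyl member, 19.8 kcal/mol, are about the same.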